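The groups on and beside the reacting atoms can be read directly from the drawing `FC(F)(F)Oc1co[c:4]([N:7]=[N+:8]=[N-:3])[n:6]1>>FC(F)(F)Oc1co[c:4]2[n:7][n:8][n:3][n:6]12`. As drawn, from left to right, this step is an azide-tetrazole ring closure. The reactant is an oxazole whose ring carbon C4 stands between the ring oxygen and the ring nitrogen N6 and carries the azido group, joined through N7, with N8 in the middle and N3 at the end. The second ring neighbour of N6 is the carbon that bears the trifluoromethoxy group; the remaining ring carbon carries a hydrogen and links that carbon to the ring oxygen. The one bond drawn as new is N6-N3, between the ring nitrogen and the terminal nitrogen of the azido group. It closes a five-membered ring of C4, N7, N8, N3 and N6. C4-N7, single in the reactant, gains double-bond character. In the product, this new ring shares C4-N6 with the oxazole ring, and N6 stands in both rings. The formal charges of the azido group, plus on N8 and minus on N3, are absent from the product as drawn. Every barrier is taken from the reactant at its lowest located minimum; every barrier here is an electronic energy at B3LYP-D3(BJ)/def2-SVP; the geometries are those optimised in the gas phase, and a solvent model enters by single-point energies on them. For this step a barrier of 32.8 kcal/mol in the gas phase stands beside one of 32.4 kcal/mol in a conductor-like polarizable continuum model of toluene: the change of medium shifts the barrier by -0.4 kcal/mol. In the class as counted, 414 steps, the barrier shifts by a median of -0.6 kcal/mol, in eight of ten steps by -0.9 kcal/mol to -0.2 kcal/mol; this step, itself counted, lies within that span. As for a further step of this class, the barrier in the conductor-like model of toluene is estimated as the one in the gas phase less 0.6 kcal/mol, the margin being 0.4 kcal/mol, the farthest that the span runs from its median; the margin speaks of the shift alone and leaves open whether the continuum model is right; the margin of this class is larger than half of its median shift (0.4 kcal/mol against 0.6 kcal/mol): in eight of ten counted steps the barrier shifts the same way, by -0.9 kcal/mol at one end and -0.2 kcal/mol at the other. Taking this step as the case, 32.8 kcal/mol less 0.6 kcal/mol is 32.2 kcal/mol, while the conductor-like model of toluene gives 32.4 kcal/mol, a distance of 0.2 kcal/mol, inside the margin; the barrier in the gas phase, left as it is, lies 0.4 kcal/mol from the value computed in the conductor-like model of toluene.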